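Reading `CC(=O)[N-:6]/[N+:3](C)=[N:2]/C.CO/[CH:4]=[CH:1]/C>>CO[C@@H:4]1[N:2](C)[N:3](C)[N:6](C(C)=O)[C@H:1]1C` from left to right, two bonds have to be made, N2-C4 and N6-C1. Nothing breaks outright; N2-N3 drops to a single bond, and C4-C1 drops to a single bond.

As drawn, from left to right, this step is a 1,3-dipolar cycloaddition of an azimine to an alkene.

The azimine is `C/[N:2]=[N+:3](\C)[N-:6]C(C)=O`, an open chain of three nitrogen atoms. Its middle atom, N3, carries a methyl group and the formal positive charge, and it is joined by a double bond to N2 and by a single bond to N6. N2, at one end of the chain, carries a methyl group of its own and no formal charge. N6, at the other end, carries the formal negative charge and an acetyl group, bonded through the carbonyl carbon. The alkene is `C/[CH:1]=[CH:4]/OC`, with a double bond between two carbons that each bear one hydrogen. C4 holds a methoxy group through its oxygen, C1 holds a methyl group, and the two groups are drawn trans across the double bond. The labels give the pairing: N2, the methyl-bearing end of the chain, meets the methoxy-bearing C4, and N6, the acetyl-bearing end, meets the methyl-bearing C1.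

The product is `CO[C@H:4]1[C@H:1](C)[N:6](C(C)=O)[N:3](C)[N:2]1C`, a saturated five-membered ring of three nitrogen atoms and two carbon atoms, with no formal charge. N2-C4 and N6-C1 are its new bonds. C4 now bears the methoxy group and one hydrogen, C1 the methyl group and one hydrogen, and each of these two carbons is drawn with a defined configuration.

Electronic energies in the gas phase, barriers from the separated molecules; both levels on geometries from B3LYP-D3(BJ)/def2-SVP. The barrier of this step: 7.1 kcal/mol at B3LYP-D3(BJ)/def2-SVP; 13.9 kcal/mol at ωB97M-V/def2-TZVP; the move, +6.8 kcal/mol. In its class, 154 steps computed alike, the same change comes to +7.6 kcal/mol in the median and to between +5.4 kcal/mol and +9.5 kcal/mol in eight of ten: this step lies inside that span. In eight of ten or more of these steps the class's median, added to the barrier at B3LYP-D3(BJ)/def2-SVP, gave the barrier at ωB97M-V/def2-TZVP to within 2.2 kcal/mol: on a next step of the class computed alike allow for that much. For this step the sum is 14.7 kcal/mol and the barrier at ωB97M-V/def2-TZVP 13.9 kcal/mol: 0.8 kcal/mol apart, within the allowance.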